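`CC(C)/[CH:10]=[N+:6](/C)[CH2-:1].CC[C:9]#[CH:8]`

Which quantity, if any, changes from member to member along with the barrier when only the group on C10 is swapped?

Let us put the isopropyl member on the board: `CC(C)/[CH:10]=[N+:6](/C)[CH2-:1].CC[C:9]#[CH:8]>>CC[C:9]1=[CH:8][CH2:1][N:6](C)[C@H:10]1C(C)C`. On the left stands `[CH2-:1]/[N+:6](C)=[CH:10]\C(C)C`, with a methylene end at C1, a positive nitrogen N6 that carries a methyl group, and C10 double-bonded to N6. Beside it stands the alkyne `[CH:8]#[C:9]CC`, whose C8 carries a hydrogen and whose C9 carries an ethyl group. Two bonds form, C10-C9 and C1-C8, and the product as drawn has a five-membered ring of C1, N6, C10, C9 and C8. In that product N6 is neutral, C10-N6 is a single bond, and C9-C8 has gone from a triple bond to a double bond.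

Now the other three. The ethyl member starts from `[CH2-:1]/[N+:6](C)=[CH:10]\CC`, the vinyl member from `C=C/[CH:10]=[N+:6](\[CH2-:1])C`, and the acetyl member from `[CH2-:1]/[N+:6](C)=[CH:10]\[C:2](C)=[O:3]`. All four meet the same alkyne, and every change sits directly on C10, a reacting atom. We can sort them by the atom attached to C10: a saturated carbon in the isopropyl and ethyl members, a carbon of a double bond in the vinyl member, the carbonyl carbon C2 in the acetyl member. The calculation has the reacting atoms in a ring of five atoms at the transition state of the isopropyl, ethyl and vinyl members, and the transition state of the acetyl member is s-cis.

How high is each climb? To fix our terms, unless something else is named, barriers are counted from the separated molecules and given in electronic energy, in the gas phase, at ωB97M-V/def2-TZVP//B3LYP-D3(BJ)/def2-SVP. Across the four, the calculation places them in rising order of the barrier in electronic energy above the separated molecules at ωB97M-V/def2-TZVP//B3LYP-D3(BJ)/def2-SVP in the gas phase: the vinyl member, 1.8 kcal/mol; the isopropyl member, 2.9 kcal/mol, and the ethyl member, 3.0 kcal/mol, about the same; the acetyl member, 7.2 kcal/mol. The series spans a range of 5.4 kcal/mol between the lowest and the highest value of the barrier in electronic energy above the separated molecules at ωB97M-V/def2-TZVP//B3LYP-D3(BJ)/def2-SVP in the gas phase in the series.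

Now the reaction energies. For the ring closure as a whole, in rising order of the reaction energy in electronic energy between the separate, relaxed molecules of the two sides at ωB97M-V/def2-TZVP//B3LYP-D3(BJ)/def2-SVP in the gas phase: the isopropyl member, -86.4 kcal/mol; the ethyl member, -84.4 kcal/mol; the vinyl member, -82.0 kcal/mol; the acetyl member, -71.4 kcal/mol. Does the reaction energy go along with the barrier here?

Among the four members, in three of the five pairs that differ in both, the lower barrier in electronic energy above the separated molecules at ωB97M-V/def2-TZVP//B3LYP-D3(BJ)/def2-SVP in the gas phase goes with the lower reaction energy between the separate, relaxed molecules of the two sides, in the other two with the higher: the two do not go one way together.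

Next we go to the geometry at the saddle point. At C10, the carbon with the varied group, we read the distance to C9: in rising order of the length of C10-C9 at the transition state: the ethyl member, 2.50 Å; the isopropyl member, 2.55 Å; the acetyl member, 2.59 Å; the vinyl member, 2.65 Å. Does that distance go along with the barrier?

Among the four members, in three of the five pairs that differ in both, the lower barrier in electronic energy above the separated molecules at ωB97M-V/def2-TZVP//B3LYP-D3(BJ)/def2-SVP in the gas phase goes with the longer C10-C9 distance at the transition state, in the other two with the shorter: the two do not go one way together.

At the other end of the alkyne, C8 meets the methylene carbon C1: in rising order of the length of C1-C8 at the transition state: the acetyl member, 2.24 Å; the vinyl member, 2.31 Å; the isopropyl member, 2.46 Å; the ethyl member, 2.50 Å. Does this second distance go along with the barrier?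

Among the four members, in three of the five pairs that differ in both, the lower barrier in electronic energy above the separated molecules at ωB97M-V/def2-TZVP//B3LYP-D3(BJ)/def2-SVP in the gas phase goes with the longer C1-C8 distance at the transition state, in the other two with the shorter: the two do not go one way together.

How far has each new bond come at that point? For our yardstick, by bond order is meant the Wiberg bond order in the IAO basis, at B3LYP-D3(BJ)/def2-SVP. The transition state is early in all four members. In the acetyl member, C10-C9 has made 18% of its change in bond order at the transition state of the acetyl member, and C1-C8 has made 30% of its change in bond order. Turning to the vinyl member, C10-C9 has made 15% of its change in bond order at the transition state of the vinyl member, and C1-C8 has made 26% of its change in bond order. The ethyl and isopropyl members remain: at the transition state of the ethyl member, C1-C8 and C10-C9 are about equally far along, and C1-C8 and C10-C9 are about equally far along at the transition state of the isopropyl member.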